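Let us start with the frontier orbitals, and so with the two molecules that own them: partner A is `COC(=O)[CH:9]=[N+:2]=[N-:6]`, which bears N2, N6 and C9, and partner B is `CN(C)C(=O)[C:8]#[N:5]`, which bears N5 and C8. For partner A, the calculation places the HOMO of partner A at -6.8 eV at B3LYP-D3(BJ)/def2-SVP and the LUMO of partner A at -2.0 eV at B3LYP-D3(BJ)/def2-SVP. For partner B, you find the HOMO of partner B at -7.5 eV at B3LYP-D3(BJ)/def2-SVP and the LUMO of partner B at -1.5 eV at B3LYP-D3(BJ)/def2-SVP. Which pairing of filled and empty orbital lies closer? The gap from the HOMO of partner A to the LUMO of partner B at B3LYP-D3(BJ)/def2-SVP, 5.3 eV, and the gap from the HOMO of partner B to the LUMO of partner A at B3LYP-D3(BJ)/def2-SVP, 5.5 eV, are about the same.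

Now look at the drawing: `COC(=O)[CH:9]=[N+:2]=[N-:6].CN(C)C(=O)[C:8]#[N:5]>>COC(=O)[C@@H:9]1[N:2]=[N:6][N:5]=[C:8]1C(=O)N(C)C`. As drawn, from left to right, this step is a 1,3-dipolar cycloaddition of a diazo compound to a nitrile.

What has to happen on paper? Read it off the structures. C9-C8 forms and N6-N5 forms, so a ring of five atoms closes through C9, N2, N6, N5 and C8. C9-N2 drops to a single bond, and C8-N5 drops from a triple to a double bond. What sits on the reacting atoms? The ester group stands on C9, and the dimethylamide group stands on C8. That leaves you with some open questions. How long are the new bonds at the saddle point, which of them has come further, and which partner gives electrons?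

Take the geometry and the bonding in turn. By bond order is meant the Wiberg bond order in the IAO basis, by charge the IAO charge, at B3LYP-D3(BJ)/def2-SVP. The saddle point shows 1.92 Å for C9-C8 and 2.31 Å for N6-N5 at the transition state. Which new bond has come further? At the transition state, C9-C8 is further along than N6-N5, because the bond order of N6-N5 at the transition state, 0.29, is smaller than that of C9-C8, 0.46. And the bonds present from the start? There you read C8-N5 with a bond order of 2.44 at the transition state and N2-N6 with a bond order of 2.38. Where does this place the saddle point on the path? On average the two forming bonds stand at 38% of their change in bond order, and the transition state is early. The path runs in one stage.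

Who gives electrons? Partner A has given up 0.19 e of charge at the transition state, and partner B has taken up 0.19 e of charge at the transition state.

Energies come next, and barriers are counted from the separated molecules; unless something else is named they are given in electronic energy, in the gas phase, at ωB97M-V/def2-TZVP//B3LYP-D3(BJ)/def2-SVP. What does it cost to bend each partner into shape? The electronic distortion energy of partner B at B3LYP-D3(BJ)/def2-SVP in the gas phase, 12.6 kcal/mol, is smaller than that of partner A, 25.2 kcal/mol. What do the bent partners get back from each other? They meet with an electronic interaction energy of -21.6 kcal/mol between the two distorted partners at the transition state at B3LYP-D3(BJ)/def2-SVP in the gas phase. How high is the barrier, then? The calculation gives a barrier in electronic energy above the separated molecules at ωB97M-V/def2-TZVP//B3LYP-D3(BJ)/def2-SVP in the gas phase that comes to 19.9 kcal/mol. And where does the step end? You arrive at a reaction energy of -8.8 kcal/mol in electronic energy between the separate, relaxed molecules of the two sides at ωB97M-V/def2-TZVP//B3LYP-D3(BJ)/def2-SVP in the gas phase.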